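The forecaster had the two drawn structures, the list of bonds that change, and the method to be used. It had no geometry, no energy and no frequency. The reactant is `[H]/[O+]=[C-:2]\[N:3](O)[C:4](=C)C` and the product is `C=[C:4](C)/[C:2](O)=[N:3]/O`.

What must happen can be read from the drawing. In the reactant, C4 of the isopropenyl group is attached to N3, and N3 is attached to C2. In the product, C4 is attached to C2 instead. The bond C2-C4 forms and the bond C4-N3 breaks. C2, N3 and C4 are the reacting atoms, and they make a ring of three atoms at the transition state. In the reactant drawing C2 carries a formal negative charge and the neighbouring oxygen a formal positive one. The product is drawn without formal charges and has a double bond between C2 and N3, while the double bond between C2 and oxygen has dropped to a single bond.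

How high did the climb look from the structures alone? The forecaster reasoned that the hydroxy oxygen and the hydroxyamino nitrogen both feed electron density into the acceptor orbital at C2. It reasoned that a migrating group should therefore find this centre a poor place to land, so the shift should be slow. The forecaster thought that the isopropenyl group could migrate through its own pi system by way of a bridged arrangement. It expected the step to release a good deal of energy, and it expected that pull to ease the shift. The forecaster weighed these against each other to reach its guess for the barrier.

Where would the saddle point lie? The forecaster reasoned that a step releasing so much energy should have a transition state close to the reactant. It expected C4-N3 to be only moderately stretched, and it expected C2-C4 to be still long. It classified the transition state as early.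

Now the geometry of the optimised saddle point, beginning with the new bond. In the calculation there is a C2-C4 distance of 1.79 Å at the transition state, set against a C2-C4 distance of 1.48 Å at the product end of the path. The blind forecast of 2.05 Å for C2-C4 at the transition state was 0.26 Å too long.

The bond to nitrogen comes next. The computed structures have a C4-N3 distance of 1.43 Å at the reactant end of the path and a C4-N3 distance of 1.71 Å at the transition state. For this second length, the forecast of 1.72 Å for C4-N3 was 0.01 Å too long, which counts as a hit.

What kind of motion carries the molecule over the top? The saddle point has a single imaginary frequency of 524i cm-1. Within that mode, of the stretching of the two forming and breaking bonds in the imaginary mode, C2-C4 makes up 55%, and of the stretching of the two forming and breaking bonds in the imaginary mode, C4-N3 makes up 45%. As to the course of the path, the path has a single stage.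

The energy is the next question, and a convention is needed for it: what follows is electronic energy at ωB97M-V/def2-TZVP on geometries from B3LYP-D3(BJ)/def2-SVP in the gas phase wherever nothing else is named, with each barrier counted from the minimum at the reactant end of the path. The shift of the isopropenyl group meets a barrier in electronic energy above the minimum at the reactant end of the path at ωB97M-V/def2-TZVP//B3LYP-D3(BJ)/def2-SVP in the gas phase that comes to 39.2 kcal/mol. On the height of the climb, the blind forecast of 32.0 kcal/mol for the barrier in electronic energy above the minimum at the reactant end of the path at ωB97M-V/def2-TZVP//B3LYP-D3(BJ)/def2-SVP in the gas phase was 7.2 kcal/mol too low. Between the two ends the calculation finds a -40.0 kcal/mol reaction energy in electronic energy between the minima at the two ends of the path at ωB97M-V/def2-TZVP//B3LYP-D3(BJ)/def2-SVP in the gas phase.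

How far have the two bonds come at the top? A word on terms: by bond order is meant the Wiberg bond order in the IAO basis, by charge the IAO charge, at B3LYP-D3(BJ)/def2-SVP. The saddle point shows a bond order of 0.51 for C2-C4 at the transition state and a bond order of 0.58 for C4-N3. Counted as progress, C2-C4 has covered 49% of the way to its product bond order, and C4-N3 has covered 42% of the way to its product bond order. On average the two forming and breaking bonds stand at 46% of their change in bond order. Regarding the position of the saddle point along the path, the blind forecast that the transition state would be early does not hold: this is a central transition state.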